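`C[Si-:4](C)[S@@H+:7]CCc1cc(F)cc(F)c1>>C[SiH:4](C)[S:7]CCc1cc(F)cc(F)c1`

`C[Si-:4](C)[S@H+:7]CCc1ccc(Cl)cc1>>C[SiH:4](C)[S:7]CCc1ccc(Cl)cc1`

As drawn, from left to right, either reaction is a shift of a hydrogen from sulfur to silicon in the Lewis adduct of a silylene with a single thiol molecule, the second half of the insertion into the S-H bond, computed in the gas phase.

The 3,5-difluorophenyl member and the 4-chlorophenyl member share one reacting core. In each reactant, Si4 carries two methyl groups and a formal negative charge and is bonded to S7, which carries a formal positive charge. S7 also bears H7 and a chain of two methylene groups that ends in a benzene ring. In both reactions the Si4-H7 bond forms and the S7-H7 bond breaks, in the same step. H7 thereby passes from S7 to the neighbouring Si4, and both formal charges disappear. Si4-S7 is drawn as a single bond on both sides of the arrow. The one change between the members lies on the benzene ring. The 3,5-difluorophenyl member has two fluorine atoms there, at the two meta positions relative to the chain; the 4-chlorophenyl member has one chlorine atom, at the para position. These halogens sit further off, neither on an atom that gains or loses a bond nor next to one: the methylene groups and the ring lie between them and S7. Each product is a neutral silane: Si4 bears two methyl groups, the former H7 and S7, and S7, now uncharged, links silicon to the unchanged chain.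

The barriers are given in electronic energy, in the gas phase; two barriers that lie 1.0 kcal/mol or less apart count as too close to call; one set of geometries, from B3LYP-D3(BJ)/def2-SVP, serves both levels; both members' barriers are counted from the reactant at its lowest located minimum. At B3LYP-D3(BJ)/def2-SVP the calculation gives 8.4 kcal/mol for the 3,5-difluorophenyl member and 9.6 kcal/mol for the 4-chlorophenyl member; the gap is 1.2 kcal/mol, and the lower barrier is the 3,5-difluorophenyl member's. The barriers at ωB97M-V/def2-TZVP are 13.6 kcal/mol for the 3,5-difluorophenyl member and 14.5 kcal/mol for the 4-chlorophenyl member; with 0.9 kcal/mol between the two, the barriers are too close to call. The 3,5-difluorophenyl member's barrier moves by +5.2 kcal/mol from B3LYP-D3(BJ)/def2-SVP to ωB97M-V/def2-TZVP, the 4-chlorophenyl member's by +4.9 kcal/mol; the gap between the two, counted as the 4-chlorophenyl member's barrier less the 3,5-difluorophenyl member's, changes from +1.2 kcal/mol to +0.9 kcal/mol, by 0.3 kcal/mol. Over 123 counted pairs, made of 117 reactions of this class, a single barrier moves by a median of 3.8 kcal/mol, the gap of a pair by a median of 0.5 kcal/mol, signs left aside; eight of ten gaps stay within 0.9 kcal/mol; taken over the 50 pairs whose gap is called at B3LYP-D3(BJ)/def2-SVP: the same order at ωB97M-V/def2-TZVP in 42, the other order in none, too close to call in 8; the class's count takes in this pair too. When a further pair of the class is taken up, the gap at ωB97M-V/def2-TZVP is usually found within 0.9 kcal/mol of the gap at B3LYP-D3(BJ)/def2-SVP; the barriers themselves move at least twice as far: 3.8 kcal/mol in the median against 0.5 kcal/mol; none of these numbers says how accurate either level is. This pair's own move of the gap, 0.3 kcal/mol, lies within the 0.9 kcal/mol that covers eight cases of ten; the pair's order, called at B3LYP-D3(BJ)/def2-SVP, comes too close to call at ωB97M-V/def2-TZVP.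

How often such an estimate holds was counted on some computed cases of the class; for further cases it may hold less often.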